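What sits on the reacting atoms? In `N#C[C@H:9]1[C:5](=O)[CH:1]=[C:8]1c1ccccn1` the ring has four atoms. C5 carries the carbonyl oxygen and C1 a hydrogen, while C8 carries a pyridyl group and C9 a cyano group and a hydrogen. Drawn in full, the step is `N#C[C@H:9]1[C:5](=O)[CH:1]=[C:8]1c1ccccn1>>N#C/[CH:9]=[C:8](/c1ccccn1)[CH:1]=[C:5]=O`.

As drawn, from left to right, this step is an electrocyclic ring opening of a cyclobutenone to a vinylketene.

What has to change? C5-C9 breaks. C8-C9 rises to a double bond, C1-C8 drops to a single bond, and C5-C1 rises to a double bond.

How high should the barrier be, and where should the step end? The forecaster reasoned from the barrier of the unsubstituted ring. It reasoned that the cyano group on C9 would rotate inward and lower that barrier by stabilising the twisted transition state. It expected the conjugating pyridyl group on C8 to lower the barrier further. The forecaster judged that opening the ring should roughly pay for forming the ketene. It expected the extended conjugation to leave the reaction energy on the positive side.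

Before any number, what exactly is being counted? Barriers are counted from the minimum at the reactant end of the path; unless something else is named they are given in electronic energy, in the gas phase, at ωB97M-V/def2-TZVP//B3LYP-D3(BJ)/def2-SVP. The calculation finds a 25.0 kcal/mol barrier in electronic energy above the minimum at the reactant end of the path at ωB97M-V/def2-TZVP//B3LYP-D3(BJ)/def2-SVP in the gas phase. The blind forecast of 26.0 kcal/mol for the barrier in electronic energy above the minimum at the reactant end of the path at ωB97M-V/def2-TZVP//B3LYP-D3(BJ)/def2-SVP in the gas phase was 1.0 kcal/mol too high, which counts as a hit.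

Is bare electronic energy the barrier that matters? Zero-point energy is the vibrational energy that a molecule keeps even at absolute zero. Including it yields a 23.5 kcal/mol barrier in electronic energy with zero-point energy above the minimum at the reactant end of the path at ωB97M-V/def2-TZVP//B3LYP-D3(BJ)/def2-SVP in the gas phase. Enthalpy brings a 23.5 kcal/mol barrier in enthalpy above the minimum at the reactant end of the path at ωB97M-V/def2-TZVP//B3LYP-D3(BJ)/def2-SVP in the gas phase. Free energy gives a 23.5 kcal/mol barrier in free energy (harmonic, 1 atm) above the minimum at the reactant end of the path at ωB97M-V/def2-TZVP//B3LYP-D3(BJ)/def2-SVP in the gas phase.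

What of the low modes? Their separate treatment yields a 23.5 kcal/mol barrier in free energy (low modes after Grimme, 1 atm) above the minimum at the reactant end of the path at ωB97M-V/def2-TZVP//B3LYP-D3(BJ)/def2-SVP in the gas phase. And the standard state? Changing it shows a 23.5 kcal/mol barrier in free energy (harmonic, 1 M) above the minimum at the reactant end of the path at ωB97M-V/def2-TZVP//B3LYP-D3(BJ)/def2-SVP in the gas phase. With both choices made, the saddle point stands at a 23.5 kcal/mol barrier in free energy (low modes after Grimme, 1 M) above the minimum at the reactant end of the path at ωB97M-V/def2-TZVP//B3LYP-D3(BJ)/def2-SVP in the gas phase.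

What does the same passage do on the method that made the geometries? Going from electronic energy to free energy (harmonic, 1 atm) at B3LYP-D3(BJ)/def2-SVP in the gas phase lowers the barrier, counted from the minimum at the reactant end of the path, by 1.4 kcal/mol. Going from electronic energy to free energy (low modes after Grimme, 1 M) at B3LYP-D3(BJ)/def2-SVP in the gas phase lowers the barrier, counted from the minimum at the reactant end of the path, by 1.5 kcal/mol.

Now keep the structures and change the method. On the geometries optimised at B3LYP-D3(BJ)/def2-SVP, the saddle point's and those of the minima on both sides, the barrier in electronic energy above the minimum at the reactant end of the path in the gas phase comes to 21.8 kcal/mol at B3LYP-D3(BJ)/def2-SVP, 24.7 kcal/mol at PBE0-D3(BJ)/def2-SVP, 26.0 kcal/mol at ωB97X-D/6-311+G(d,p), 27.3 kcal/mol at ωB97X-D/def2-SVP and 25.0 kcal/mol at ωB97M-V/def2-TZVP. How far does each answer stand from the starting one? First, in electronic energy in the gas phase, the change from B3LYP-D3(BJ)/def2-SVP to PBE0-D3(BJ)/def2-SVP//B3LYP-D3(BJ)/def2-SVP raises the barrier, counted from the minimum at the reactant end of the path, by 2.9 kcal/mol. Next, in electronic energy in the gas phase, the change from B3LYP-D3(BJ)/def2-SVP to ωB97X-D/def2-SVP//B3LYP-D3(BJ)/def2-SVP raises the barrier, counted from the minimum at the reactant end of the path, by 5.5 kcal/mol. Then, in electronic energy in the gas phase, the change from B3LYP-D3(BJ)/def2-SVP to ωB97X-D/6-311+G(d,p)//B3LYP-D3(BJ)/def2-SVP raises the barrier, counted from the minimum at the reactant end of the path, by 4.2 kcal/mol.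

And where does the step lead? The step shows a reaction energy in electronic energy between the minima at the two ends of the path at B3LYP-D3(BJ)/def2-SVP in the gas phase that comes to -7.6 kcal/mol. The calculation has a reaction energy in electronic energy between the minima at the two ends of the path at ωB97M-V/def2-TZVP//B3LYP-D3(BJ)/def2-SVP in the gas phase that comes to -4.0 kcal/mol. The blind forecast of 4.0 kcal/mol for the reaction energy in electronic energy between the minima at the two ends of the path at ωB97M-V/def2-TZVP//B3LYP-D3(BJ)/def2-SVP in the gas phase was 8.0 kcal/mol too high.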